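Start with the ring of five atoms at the saddle point, the ring in which the bonds change. To find it, you need the reaction as drawn: `[CH2:2]=[N+:3]=[N-:1].C[C:6]#[C:8]C1CCCC1>>C[C:6]1=[C:8](C2CCCC2)[CH2:2][N:3]=[N:1]1`. Walk round that ring with me: C2, N3, N1, C6, C8, and back to C2. Where do these atoms come from? Three of them, C2, N3 and N1, are the chain of `[CH2:2]=[N+:3]=[N-:1]`, with C2 as the methylene end and N1 as the terminal nitrogen. The other two, C6 and C8, are the alkyne carbons of `C[C:6]#[C:8]C1CCCC1`; C6 bears the methyl group and C8 bears the cyclopentyl ring.

The step drawn here, read from left to right, is a 1,3-dipolar cycloaddition of a diazo compound to an alkyne.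

Which bonds must change? Read the two sides against each other. Two bonds form: C2-C8 joins the methylene end to the alkyne carbon with the cyclopentyl ring, and N1-C6 joins the terminal nitrogen to the carbon with the methyl group. C2-N3, drawn double on the left, drops to a single bond. C8-C6 is drawn triple on the left and double on the right.

That leaves you with two open questions. How high does the saddle point stand above the complex of the two partners? And how far does that number differ from one level to another?

The saddle point and the minima on both sides were optimised at B3LYP-D3(BJ)/def2-SVP, the geometry's own level, and every other level in this case is a single point on those structures. The level is B3LYP-D3(BJ)/def2-SVP in the gas phase, the energies are given in electronic energy and a barrier is counted from the complex of the two partners, unless something else is named.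

Now change the level and hold the structures. Take the name that shares its opening letters with the geometry's own level, then the two names that begin with the same Greek letter. From B3LYP-D3(BJ)/def2-SVP to B3LYP/6-31G(d)//B3LYP-D3(BJ)/def2-SVP the barrier, counted from the complex of the two partners, rises by 1.2 kcal/mol; both barriers are in electronic energy in the gas phase. Turn to the next name: from B3LYP-D3(BJ)/def2-SVP to ωB97M-V/def2-TZVP//B3LYP-D3(BJ)/def2-SVP the barrier, counted from the complex of the two partners, rises by 2.2 kcal/mol; both barriers are in electronic energy in the gas phase. And the third of them: from B3LYP-D3(BJ)/def2-SVP to ωB97X-D/6-311+G(d,p)//B3LYP-D3(BJ)/def2-SVP the barrier, counted from the complex of the two partners, rises by 2.7 kcal/mol; both barriers are in electronic energy in the gas phase.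

Those are the shifts. What are the barriers themselves, taken in the same order? One set of structures, the saddle point and the minima on both sides as optimised at B3LYP-D3(BJ)/def2-SVP, gives a barrier in electronic energy above the complex of the two partners in the gas phase of 20.9 kcal/mol at B3LYP-D3(BJ)/def2-SVP, 22.1 kcal/mol at B3LYP/6-31G(d), 23.1 kcal/mol at ωB97M-V/def2-TZVP and 23.6 kcal/mol at ωB97X-D/6-311+G(d,p).

Now one more question that the drawing leaves open: where does the path end? The geometry's own level gives a -47.9 kcal/mol reaction energy between the minima at the two ends of the path, in electronic energy at B3LYP-D3(BJ)/def2-SVP in the gas phase. Next in the same order comes a -48.6 kcal/mol reaction energy between the minima at the two ends of the path, in electronic energy at B3LYP/6-31G(d)//B3LYP-D3(BJ)/def2-SVP in the gas phase. Then comes a -51.5 kcal/mol reaction energy between the minima at the two ends of the path, in electronic energy at ωB97M-V/def2-TZVP//B3LYP-D3(BJ)/def2-SVP in the gas phase. The final name closes the row with a -52.8 kcal/mol reaction energy between the minima at the two ends of the path, in electronic energy at ωB97X-D/6-311+G(d,p)//B3LYP-D3(BJ)/def2-SVP in the gas phase.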